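Which atoms change their bonds in this step, and what do I allow for on its barrier?

Take the reaction as drawn, and begin with the groups on and next to the reacting atoms: `c1coc([CH2:7][OH:4])n1.C[CH:9]=[O:3]>>c1coc([CH:7]=[O:4])n1.C[CH2:9][OH:3]`. As drawn, from left to right, this step is an uncatalysed transfer of two hydrogens from an alcohol to a carbonyl group. The alcohol is `[OH:4][CH2:7]c1ncco1`, an oxazole with a hydroxymethyl group. Its ring has five atoms: three carbons, one oxygen and one nitrogen. The side chain stands on the ring carbon that lies between the ring oxygen and the ring nitrogen, and the carbon of that side chain is C7. C7 carries the hydroxyl group, O4 with H4, and two hydrogens, one of which is H7. The neighbours of C7 are therefore O4 on one side and, on the other, a ring carbon bonded to both ring heteroatoms. The carbonyl compound is `C[CH:9]=[O:3]`, acetaldehyde. Its carbonyl carbon, C9, carries a methyl group and one hydrogen, and it is double-bonded to O3.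

Now the bonds. Two bonds break: H7-C7 and O4-H4. Two bonds form: H7-C9 and H4-O3. H7 thus passes from one carbon to another, and H4 from one oxygen to another. C7-O4 rises to a double bond, and C9-O3 drops to a single bond. The ring has no bond in this list, and neither does the methyl group on C9. What is new on the right is a carbonyl group at C7 in `[O:4]=[CH:7]c1ncco1`, where C7 keeps one hydrogen and the ring, and a hydroxyl group at C9 in `C[CH2:9][OH:3]`, ethanol, where C9 now bears two hydrogens beside the methyl group and O3 bears the former H4.

Geometries from B3LYP-D3(BJ)/def2-SVP; on them electronic energies in the gas phase, barriers from the separated molecules. Between M06-2X/def2-TZVP and ωB97M-V/def2-TZVP this step's barrier moves by +1.3 kcal/mol: from 30.7 kcal/mol to 32.0 kcal/mol. The class's own record, 123 steps computed alike: a median move of +1.3 kcal/mol, eight of ten from +1.0 kcal/mol to +1.6 kcal/mol: this step lies inside that span. What to allow for on a next step of this class computed alike: 0.3 kcal/mol around the barrier at M06-2X/def2-TZVP with the class's median added, as in eight of ten or more of these steps. For this step too the sum came within the allowance: 32.0 kcal/mol, 0.0 kcal/mol from its barrier at ωB97M-V/def2-TZVP; with nothing added the two barriers lie 1.3 kcal/mol apart; this step is one of the 123 steps counted.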